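Let us put on the board what the forecaster could see: the drawn reactant `CC(C)NNN`, the drawn products `C[CH-]/[NH+]=N/N` and `C`, the list of bonds that change, and the method. What it could not see is any number: no energy, no length, no bond order. The whole step reads `C[CH:3]([NH:8][NH:6]N)[CH3:1]>>C[CH-:3]/[NH+:8]=[N:6]/N.[CH4:1]`.

We read the drawing ourselves. C1 is a methyl carbon on C3. C3 carries N8, and N8 is joined to N6, which bears H6. C3-C1 breaks, N6-H6 breaks, and C1-H6 forms, so methane leaves. What stays is drawn with a negative formal charge on C3 and a positive one on N8.

Now the reasoning. The forecaster pictured the methyl group leaving C3 while it picks up the hydrogen from the nitrogen. The forecaster mistakenly judged the carbon-carbon bond to be among the strongest in the molecule, when in fact all the carbon-hydrogen bonds are stronger. It reasoned that a product with separated charges would be poorly stabilised with no medium around it. The forecaster concluded that the step should cost energy and that the transition state should look like the product. The carbon-carbon bond was expected to be largely broken there, and the bond from nitrogen to hydrogen was expected to be past its midpoint. The forecaster thought that the neighbouring methyl and amino groups would not offset the cost of the cleavage. A very high barrier was therefore expected.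

We turn to the optimised saddle point, and we begin with its geometry. On the carbon side we find C3-C1 measuring 1.53 Å at the reactant end of the path, and then C3-C1 measuring 2.44 Å at the transition state. The forecast of 2.30 Å for C3-C1 was 0.14 Å too short, which counts as a hit. On the nitrogen side the computed structures have N6-H6 measuring 1.02 Å at the reactant end of the path and N6-H6 measuring 1.24 Å at the transition state. For this second distance, the forecast of 1.35 Å for N6-H6 was 0.11 Å too long, which counts as a hit. The new bond to carbon appears with C1-H6 measuring 1.46 Å, against C1-H6 measuring 1.10 Å at the product end of the path.

Which motion carries the system over the top? The saddle point has a single imaginary frequency of 1256i cm-1. Within that mode, C1-H6 makes up 55% of the stretching of the three forming and breaking bonds in the imaginary mode, N6-H6 makes up 45% of the stretching of the three forming and breaking bonds in the imaginary mode, and C3-C1 makes up 1% of the stretching of the three forming and breaking bonds in the imaginary mode.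

Next the height of the climb. A word on convention: energies are given in electronic energy at M06-2X/def2-TZVP//B3LYP-D3(BJ)/def2-SVP in the gas phase, unless something else is named, and a barrier is counted from the minimum at the reactant end of the path. The calculation gives a barrier of 75.8 kcal/mol in electronic energy above the minimum at the reactant end of the path at M06-2X/def2-TZVP//B3LYP-D3(BJ)/def2-SVP in the gas phase. The blind forecast of 78.0 kcal/mol for the barrier in electronic energy above the minimum at the reactant end of the path at M06-2X/def2-TZVP//B3LYP-D3(BJ)/def2-SVP in the gas phase was 2.2 kcal/mol too high. From end to end of the path we have a 33.7 kcal/mol reaction energy in electronic energy between the minima at the two ends of the path at M06-2X/def2-TZVP//B3LYP-D3(BJ)/def2-SVP in the gas phase.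

What remains is how far the bonds have come at the top. Here by bond order is meant the Wiberg bond order in the IAO basis, by charge the IAO charge, at B3LYP-D3(BJ)/def2-SVP. Bond by bond, C3-C1 has covered 66% of the way to its product bond order at the transition state, N6-H6 has covered 44% of the way to its product bond order, and C1-H6 has covered 43% of the way to its product bond order. By this measure, the forecast that N6-H6 would be past its midpoint does not hold. Over all of them, the three forming and breaking bonds have made 51% of their change in bond order on average. As to where the saddle point lies, the blind forecast that the transition state would be late does not hold: the transition state is central.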